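What could the forecaster see, and what could it not? It had the drawn structures and the list of bonds that change, and it had no number from any calculation. The step as drawn is `c1ccccc1-c1n(c2CC(CC(c2c1)=O)(C)C)[C@H](CS)[C@](OCC(F)(F)F)([O-:10])[NH2+:9]CCC.c1c[nH:4][c:7](cc1)=[O:6]>>C1C(C)(CC(=O)c2cc(n(c21)[C@H](CS)[C@@]([NH:9]CCC)([OH:10])OCC(F)(F)F)-c1ccccc1)C.[OH:6][c:7]1[n:4]cccc1`. The change drawn is a proton relay by way of 2-pyridone that turns a zwitterionic tetrahedral adduct into the neutral form.

What can be read off the drawing? In the substrate N9 bears H9 and a formal positive charge, O10 bears a formal negative charge, and both are bonded to one carbon that also carries the trifluoroethoxy group. In the pyridone N4 bears H4, and C7 is doubly bonded to O6. Two bonds form, O10-H4 and H9-O6. Two break, N9-H9 and N4-H4. O6-C7 drops to a single bond.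

What would someone reason from this alone? The forecaster reasoned that the separated charges on N9 and O10 would be very costly in the gas phase. It expected neutralising them to release far more energy than the pyridone would lose in changing tautomer. The forecaster concluded that the step would be strongly downhill, with a low barrier. The basicity of O10 should pull H4 over first. The forecaster reasoned that O6 would then carry a growing negative charge and become a strong acceptor for H9. The forecaster judged that so downhill a step would keep H9 closer to N9 at the highest point. It expected N9-H9 to be clearly stretched beyond a normal ammonium length. The tight cyclic arrangement should hold H9-O6 short.

Each of these claims needs a number. The source of the structures and energies is OrbMol v2, which is a neural network potential. Counting starts at the reactant-side minimum, with gas-phase electronic energy; at the start of the path the molecules lie together as a single complex.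

What is the barrier? The computation finds a barrier of 6.7 kcal/mol, and the blind guess of 3.0 kcal/mol for the barrier was 3.7 kcal/mol too low. One arrangement and conformer of the partners was followed, and a lower one is not ruled out.

What has to be known about the bonds themselves? GFN2-xTB supplied the bond orders, of Wiberg's kind. For H4, the saddle point has an O10-H4 bond order of 0.52 at the saddle and an N4-H4 bond order of 0.34. For H9, the same structure has an N9-H9 bond order of 0.65 and an H9-O6 bond order of 0.24. The ring carbon and its oxygen show an O6-C7 bond order of 1.34.

Bond orders are one measure; what do the distances say? Around H4, the reactant shows N4-H4 of length 1.04 Å at the reactant end of the path, and the product shows O10-H4 of length 1.00 Å at the product end. Between these two structures, the saddle point has O10-H4 at 1.14 Å at the saddle and N4-H4 at 1.38 Å in the transition state.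

Where does H9 stand? The reactant has N9-H9 measuring 1.04 Å at the path's start. The computed saddle point has N9-H9 of length 1.13 Å at the saddle, and the guess of 1.17 Å for N9-H9 turned out 0.04 Å too long.

That leaves the oxygen that receives it. The product has H9-O6 at 1.00 Å at the product end. The computed saddle point shows an H9-O6 separation of 1.43 Å at the saddle point. The forecast of 1.40 Å for H9-O6 lay 0.03 Å too short. The potential approximates ωB97M-V in def2-TZVPD. One shift fitted to DFT on similar steps lowered the energy of the saddle point by three tenths of a kcal/mol. The electronic energies include no zero-point energy, and a hydrogen moves in this step.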